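The question: for the step `CCC[N:6](C)C.C=C[CH2:9][F:1]>>C=C[CH2:9][N+:6](C)(C)CCC.[F-:1]`, how high is the barrier, and what does the transition state look like?

The forecaster thought that the nitrogen lone pair would attack C9 from the side opposite the fluorine. It reasoned that fluorine would be a poor leaving group. The carbon-fluorine bond was expected to be short and strong. The forecaster thought that the departing fluoride would have to carry a full negative charge on a small atom, even though the continuum should solvate it well. The forecaster concluded that fluoride would leave reluctantly and that the transition state would therefore be shifted toward products, that is, late. C9-F1 would have to stretch well past its normal length before fluoride was willing to go. N6-C9 should by then be fairly short and close to its eventual length. The vinyl group next to C9 was expected to help, because the partial p orbital bridging nitrogen and fluorine should overlap with the adjacent double bond. The polar continuum should also stabilise the transition state. The forecaster reasoned that the poor leaving group, the vinyl assistance and the polar medium would combine into one estimate of the barrier, measured from the complex of the two neutral partners.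

Now to the structures as drawn. Partner A is `CCC[N:6](C)C`, which bears N6, and partner B is `C=C[CH2:9][F:1]`, which bears F1 and C9. As drawn, from left to right, this step is a Menshutkin reaction (an amine with an alkyl halide). N6 carries two methyl groups and a propyl chain. C9 is a methylene carbon between F1 and a vinyl group. N6-C9 forms and C9-F1 breaks. The drawn products are `C=C[CH2:9][N+:6](C)(C)CCC`, with a formal positive charge on N6, and `[F-]`.

The frontier orbitals of the two partners come next. The calculation has the HOMO of partner A at -5.7 eV at B3LYP-D3(BJ)/ma-def2-SVP (with p functions on hydrogen) and the LUMO of partner B at -0.7 eV at B3LYP-D3(BJ)/ma-def2-SVP (with p functions on hydrogen). The gap from the HOMO of partner B to the LUMO of partner A at B3LYP-D3(BJ)/ma-def2-SVP (with p functions on hydrogen), 8.0 eV, is larger than the gap from the HOMO of partner A to the LUMO of partner B at B3LYP-D3(BJ)/ma-def2-SVP (with p functions on hydrogen), 5.1 eV.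

Two lengths frame the step: a C9-F1 distance of 1.43 Å at the reactant end of the path and an N6-C9 distance of 1.53 Å at the product end of the path. Along the path the bonds change in one stage. At the saddle point the optimised structure places the nitrogen at an N6-C9 distance of 2.19 Å at the transition state. The forecast of 1.98 Å for N6-C9 came out 0.21 Å too short. Across the other bond the same structure has a C9-F1 distance of 1.94 Å. The forecast of 1.95 Å for C9-F1 came out 0.01 Å too long, which counts as a hit. The three reacting atoms make an angle N6-C9-F1 of 165° at the transition state.

How far have the two bonds changed at that point, and how much charge has moved? Charges are IAO charges and bond orders are Wiberg bond orders in the IAO basis, at B3LYP-D3(BJ)/ma-def2-SVP (with p functions on hydrogen). Between the two molecules, partner A has given up 0.31 e of charge at the transition state, and partner B has taken up 0.31 e of charge at the transition state. The saddle point carries an N6-C9 bond order of 0.34 at the transition state and a C9-F1 bond order of 0.34. N6-C9 has covered 37% of the way to its product bond order, and C9-F1 has covered 60% of the way to its product bond order. The two forming and breaking bonds have made 49% of their change in bond order on average, with a synchronicity of 0.76 at the transition state. The blind forecast that the transition state would be late does not hold: the saddle point is central.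

That leaves the energies. Barriers are counted from the complex of the two partners; the geometries were optimised in that medium too; unless something else is named they are given in free energy (low modes after Grimme, 1 M), in a conductor-like polarizable continuum model of acetonitrile, at ωB97M-V/def2-TZVP//B3LYP-D3(BJ)/ma-def2-SVP (with p functions on hydrogen). Between the two ends of the path the calculation gives a -1.1 kcal/mol reaction energy in free energy (low modes after Grimme, 1 M) between the minima at the two ends of the path at ωB97M-V/def2-TZVP//B3LYP-D3(BJ)/ma-def2-SVP (with p functions on hydrogen) in a conductor-like polarizable continuum model of acetonitrile. The effect of the continuum on the climb comes next. Going from the gas phase to a conductor-like polarizable continuum model of acetonitrile at B3LYP-D3(BJ)/ma-def2-SVP (with p functions on hydrogen), both on the geometries optimised in a conductor-like polarizable continuum model of acetonitrile, in electronic energy, lowers the barrier, counted from the separated molecules, by 14.1 kcal/mol. The height of the barrier itself can then be read across the functionals. With the saddle point and the minima on both sides kept as optimised at B3LYP-D3(BJ)/ma-def2-SVP (with p functions on hydrogen), the barrier in free energy (low modes after Grimme, 1 M) above the complex of the two partners in a conductor-like polarizable continuum model of acetonitrile comes to 18.0 kcal/mol at B3LYP-D3(BJ)/ma-def2-SVP (with p functions on hydrogen), 20.7 kcal/mol at B3LYP-D3(BJ)/def2-TZVP, 28.2 kcal/mol at M06-2X/def2-TZVP, 26.3 kcal/mol at ωB97X-D/def2-TZVP and 26.1 kcal/mol at ωB97M-V/def2-TZVP. The blind forecast of 31.0 kcal/mol for the barrier in free energy (low modes after Grimme, 1 M) above the complex of the two partners at ωB97M-V/def2-TZVP//B3LYP-D3(BJ)/ma-def2-SVP (with p functions on hydrogen) in a conductor-like polarizable continuum model of acetonitrile came out 4.9 kcal/mol too high.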